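`CC(C)/[CH:6]=[S+:1]/[O-:4].COC[C:5](C)=[CH2:2]>>COC[C@:5]1(C)[C@H:6](C(C)C)[S:1][O:4][CH2:2]1`

`CC(C)/[CH:6]=[S+:1]/[O-:4].CC[C:5](C)=[CH2:2]>>CC[C@:5]1(C)[C@H:6](C(C)C)[S:1][O:4][CH2:2]1`

The two reactions drawn here belong to one class: read from left to right, each is a 1,3-dipolar cycloaddition of a sulfine (a thiocarbonyl oxide) to an alkene.

What stays the same in both the methoxymethyl member and the ethyl member: the sulfine, with an isopropyl group and a hydrogen on C6, C6 double-bonded to a positively charged S1, and S1 carrying the negatively charged O4. The alkene has the same core too: C2 is a bare methylene end, double-bonded to C5, and C5 carries a methyl group. Two bonds form in each reaction, C6-C5 and O4-C2. Nothing is drawn as breaking outright. C6-S1 drops to a single bond, and C5-C2 drops to a single bond. Note for later: the one change is the second group on C5, a methoxymethyl group in the methoxymethyl member and an ethyl group in the ethyl member. It sits directly on an atom that takes a new bond. In both members a methylene carbon links that group to C5; the methoxymethyl member then has an oxygen bearing a methyl, the ethyl member just a methyl. Each product is a neutral five-membered ring running C5, C6, S1, O4, C2, with the isopropyl group on C6 and the methyl and the varied group on C5.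

No structure is optimised anew in the solvent model: the geometries are the gas-phase ones; electronic energy and the level B3LYP-D3(BJ)/def2-SVP apply to every barrier here; no lower barrier is named where the two lie within 1.0 kcal/mol; both members' barriers are counted from the separated molecules.

For the methoxymethyl member the barrier in the gas phase is 9.4 kcal/mol, for the ethyl member it is 12.5 kcal/mol; the methoxymethyl member's is the lower by 3.1 kcal/mol.

In a conductor-like polarizable continuum model of toluene the calculation gives 11.3 kcal/mol for the methoxymethyl member and 13.6 kcal/mol for the ethyl member; the gap is 2.3 kcal/mol, and the lower barrier is the methoxymethyl member's.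

Set against the gas phase, the conductor-like model of toluene moves the methoxymethyl member's barrier by +1.9 kcal/mol and the ethyl member's by +1.1 kcal/mol; the gap, the ethyl member's barrier less the methoxymethyl member's, goes from +3.1 kcal/mol to +2.3 kcal/mol: a move of 0.8 kcal/mol.

With 436 pairs of 356 reactions of this class counted, by size, the median move is 1.2 kcal/mol for a barrier and 0.3 kcal/mol for a gap, and eight gaps of ten move by 0.6 kcal/mol or less; counted over the 297 pairs whose gap is called in the gas phase: the same order in the conductor-like model of toluene in 272, the other order in none, too close to call in 25; the count takes in this pair too.

If a further pair of this class is in question, the gap in the gas phase stands for the gap in the conductor-like model of toluene, give or take 0.6 kcal/mol in eight cases of ten; a barrier by itself moves by 1.2 kcal/mol in the median, at least twice as far as a gap (0.3 kcal/mol); these numbers are on the change of medium alone, not on how true the continuum model is.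

For this pair the gap's move is 0.8 kcal/mol: beyond the 0.6 kcal/mol that covers eight cases of ten; and the order stands: the lower barrier is the methoxymethyl member's in the gas phase and in the conductor-like model of toluene.

How often such an estimate holds was counted on some computed cases of the class; for further cases it may hold less often.

The def2-SVP basis is too small for the bonds of oxidised sulfur. With the geometries unchanged, a better level, ωB97M-V/def2-TZVP, gives gas-phase barriers of 21.8 kcal/mol for the methoxymethyl member and 24.1 kcal/mol for the ethyl member.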